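Look at what sits at the reacting atoms in `C[C:7]#[N+:5][CH2-:1].C[C:4]#[C:8]c1ccccc1F>>C[C:7]1=[N:5][CH2:1][C:4](C)=[C:8]1c1ccccc1F`. As drawn, from left to right, this step is a 1,3-dipolar cycloaddition of a nitrile ylide to an alkyne. What do you find on the ylide `[CH2-:1][N+:5]#[C:7]C`? C7 carries a methyl group and is triply bonded to N5, and N5 is bonded to the methylene carbon C1. The formal charges as drawn are plus on N5 and minus on C1. Now the alkyne `C[C:4]#[C:8]c1ccccc1F`: what distinguishes its two triply bonded carbons? C4 bears a methyl group, and C8 bears an ortho-fluorophenyl group. Which bonds form? Two: C7-C8, joining the methyl-bearing ylide carbon to the aryl-bearing alkyne carbon, and C1-C4, joining the methylene end to the methyl-bearing alkyne carbon. In the product `C[C:7]1=[N:5][CH2:1][C:4](C)=[C:8]1c1ccccc1F`, the ring has five atoms: C7, N5, C1, C4 and C8. C8-C4 is drawn there as a double bond, and the carbon-nitrogen triple bond of the ylide is drawn as a double bond. What formal charges does the product carry? None. Barriers are told in electronic energy, at B3LYP-D3(BJ)/def2-SVP; barriers are heights above the separated molecules; nothing was optimised in a solvent model: the gas-phase geometries are kept, and the energy in such a model is computed on them as they are. This step's barrier is 5.2 kcal/mol in the gas phase and 7.1 kcal/mol in a conductor-like polarizable continuum model of acetonitrile, and the shift is +1.9 kcal/mol. Taking the 305 counted steps of the class together, the median shift of the barrier is +1.8 kcal/mol; eight of ten lie between +1.1 kcal/mol and +2.6 kcal/mol; this step, itself counted, lies within that span. With a further step of the class in view, add 1.8 kcal/mol to the value in the gas phase, and the result estimates that step's barrier in the conductor-like model of acetonitrile, the margin being 0.8 kcal/mol, the farthest that the span runs from its median; such a margin leaves the continuum model's own error aside. This step's barrier by the rule is 5.2 kcal/mol plus 1.8 kcal/mol, which is 7.0 kcal/mol; computed in the conductor-like model of acetonitrile, the barrier is 7.1 kcal/mol; the gap, 0.1 kcal/mol, lies inside the margin; with nothing added the gap would be 1.9 kcal/mol.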